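Looking at `CC[O:7][C@H:6]1C[C@H:3]1C` going to `CC[O+:7]=[C-:6]C[CH2:3]C`, the forecaster thought of a three-membered carbon ring that opens while a hydrogen moves from one ring carbon to its neighbour. That much is on the page: C6 carries the ethoxy oxygen O7 and the hydrogen H6, and C3 carries the methyl group. C6-C3 breaks, C6-H6 breaks, and C3-H6 forms. The product is drawn with a formal negative charge on C6, a formal positive charge on O7 and a double bond between them. C6, C3 and H6 are the three reacting atoms, so the transition state is a ring of three.

The forecaster reasoned that C6 would end up as a singlet carbene fed by a lone pair of O7. It reasoned that such a species should lie high in energy even with that help. The forecaster expected the ethoxy group to bring the transition state down as well, since oxygen would already feed the vacancy opening at C6. The barrier should then be the cost of the step plus whatever the reverse insertion would ask, in the forecaster's view. From a costly step the forecaster inferred that the transition state should look like the carbene side. It expected C6-C3 to be essentially gone there, and it expected H6 to have stretched clearly away from C6.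

Now the geometry. The calculation gives C6-C3 measuring 1.52 Å at the reactant end of the path and C6-H6 measuring 1.10 Å. At the saddle point it gives C3-H6 at 1.38 Å and C6-H6 at 1.32 Å and C6-C3 at 1.96 Å at the transition state. The mode that leads over the top has a single imaginary frequency of 1220i cm-1. For its makeup, of the stretching of the three forming and breaking bonds in the imaginary mode, C3-H6 makes up 61%, and of the stretching of the three forming and breaking bonds in the imaginary mode, C6-H6 makes up 38%. The ring bond also has its entry: of the stretching of the three forming and breaking bonds in the imaginary mode, C6-C3 makes up 0%.

Note to self on definitions: bond orders are Wiberg bond orders in the IAO basis and charges are IAO charges, at B3LYP-D3(BJ)/def2-SVP. The calculation gives a C3-H6 bond order of 0.39 at the transition state, and the bond order of C6-H6 at the transition state, 0.53, and that of C6-C3, 0.50, are about the same. The bond to oxygen comes out with an O7-C6 bond order of 1.14 at the transition state. As for progress, on average the three forming and breaking bonds stand at 44% of their change in bond order. Also, along the path the bonds change in one stage. On C6 the calculation puts a charge of 0.07 e on C6 at the reactant end of the path and a charge of -0.08 e on C6 at the transition state.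

Energies next, convention once: what follows is electronic energy at ωB97M-V/def2-TZVP on geometries from B3LYP-D3(BJ)/def2-SVP in the gas phase wherever nothing else is named, with each barrier counted from the minimum at the reactant end of the path. The calculation gives a barrier of 56.7 kcal/mol in electronic energy above the minimum at the reactant end of the path at ωB97M-V/def2-TZVP//B3LYP-D3(BJ)/def2-SVP in the gas phase. The step itself comes out with a reaction energy of 29.7 kcal/mol in electronic energy between the minima at the two ends of the path at ωB97M-V/def2-TZVP//B3LYP-D3(BJ)/def2-SVP in the gas phase.

Verdicts, item by item. On the height, the blind forecast of 52.0 kcal/mol for the barrier in electronic energy above the minimum at the reactant end of the path at ωB97M-V/def2-TZVP//B3LYP-D3(BJ)/def2-SVP in the gas phase came out 4.7 kcal/mol too low. On the hydrogen's old bond, the blind forecast of 1.38 Å for C6-H6 at the transition state came out 0.06 Å too long, which counts as a hit. On the ring bond, the forecast of 2.25 Å for C6-C3 came out 0.29 Å too long. On where the saddle point sits, the blind forecast that the transition state would be late does not hold: this is a central transition state.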